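Study note: start with the groups at the reacting atoms, as drawn here: `C[N-:2][N+:7]#[C:1]C(F)(F)F.Clc1ccccc1C[C:6]#[CH:4]>>C[n:2]1[n:7][c:1](C(F)(F)F)[c:6](Cc2ccccc2Cl)[cH:4]1`.

The step drawn here, read from left to right, is a 1,3-dipolar cycloaddition of a nitrile imine to an alkyne.

The nitrile imine is a chain of three atoms: C1, N7 and N2. C1 carries a trifluoromethyl group. N2 carries a methyl group and the formal negative charge. N7, in the middle, carries the formal positive charge and has no substituent. The alkyne brings two reacting carbons. C4 is the terminal one and bears a hydrogen. C6 has no hydrogen and bears a methylene group. That methylene links C6 to a benzene ring, and a chlorine sits on the ring carbon next to the point of attachment. The benzene ring stands one carbon away from C6.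

Two bonds form. C1-C6 joins the carbon with the trifluoromethyl group to the alkyne carbon with the methylene group. N2-C4 joins the methylated nitrogen to the terminal alkyne carbon. C1-N7 is drawn as a triple bond in the nitrile imine, C6-C4 as a triple bond in the alkyne, and both are ring bonds in the product. The formal charges on N2 and N7 are absent from the product as drawn. Its five-membered ring runs N2, N7, C1, C6, C4: the nitrile imine supplies three ring atoms and the alkyne supplies two.

Every barrier is taken from the separated molecules; all barriers rest on electronic energies from B3LYP-D3(BJ)/def2-SVP; the structures are the gas-phase ones throughout, and a solvent model is laid on them in single-point calculations. This step's barrier stands at 4.4 kcal/mol in the gas phase and at 5.3 kcal/mol in a conductor-like polarizable continuum model of toluene: a change of +0.9 kcal/mol. With 341 steps of this class counted, the median of the shifts is +1.2 kcal/mol, and +0.8 kcal/mol to +1.7 kcal/mol is the span of eight in ten; this step belongs to those counted and lies within that span. As for a further step of this class, the estimate of the barrier in the conductor-like model of toluene is the value in the gas phase plus 1.2 kcal/mol; the margin that goes with the estimate is 0.5 kcal/mol, the farthest that the span runs from its median; the margin is as wide as the shift scatters in the class and says nothing of a model's accuracy. Worked through for this step, 4.4 kcal/mol plus 1.2 kcal/mol equals 5.6 kcal/mol; in the conductor-like model of toluene the calculation finds 5.3 kcal/mol; the two lie 0.3 kcal/mol apart, inside the margin; had nothing been added, 0.9 kcal/mol would lie between the two.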